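Start where nothing has changed yet, with two separate molecules. One is `C[C:5]#[N+:6][O-:1]`: a methyl group on C5, a triple bond from C5 to the positively charged N6, and the negatively charged O1 at the end. The other is `C=CCN1C(=O)[CH:8]=[CH:7]C1=O`, a five-membered imide ring with an allyl group on its nitrogen and the double bond C8-C7 between its two carbonyl groups. The product is `C=CCN1C(=O)[C@@H:8]2[C:5](C)=[N:6][O:1][C@@H:7]2C1=O`. Comparing the drawings tells what must happen. C5-C8 forms and O1-C7 forms. C5-N6 drops to a double bond, and C8-C7 drops to a single bond. The allyl double bond is drawn the same on both sides and takes no part. The reacting atoms O1, N6, C5, C8 and C7 form a ring of five atoms at the transition state.

The drawings stop there, and a sceptic has questions left. How high is the climb? Where on the path does the top lie? Do the bond changes come in one go, or is there a pause between them? How long are the two new bonds at a given place on the way?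

An answer in numbers needs its conventions laid down. For the energies, the level is B3LYP-D3(BJ)/def2-SVP in the gas phase and the energies are given in electronic energy, unless something else is named; a barrier is counted from the complex of the two partners. For the bonds, by bond order is meant the Wiberg bond order in the IAO basis.

Now walk from the reactant end. The thing to look at on the way up is the pair of gaps between the two molecules, from C5 to C8 and from O1 to C7. In the calculation, at 24% of the stretch of the path in which the bonds change the electronic energy at B3LYP-D3(BJ)/def2-SVP in the gas phase is 12.2 kcal/mol above the complex of the two partners, with C5-C8 at 2.33 Å (bond order 0.17), O1-C7 at 2.37 Å (0.15).

What has to be known next is where the top stands. On that, the transition state comes at 36% of the stretch of the path in which the bonds change, and judged by how far the bond changes have come, the transition state is early. The height of that top comes out as a 13.7 kcal/mol barrier in electronic energy above the complex of the two partners at B3LYP-D3(BJ)/def2-SVP in the gas phase. How much does this number hang on the method? A second method on the same geometry yields a 16.0 kcal/mol barrier in electronic energy above the complex of the two partners at ωB97M-V/def2-TZVP//B3LYP-D3(BJ)/def2-SVP in the gas phase.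

Is there any pause on the way across? Computed bond orders say that along the path the bonds change in one stage. Each new bond has its own mark on the stretch: C5-C8 reaches half of its change at 48% of the stretch of the path in which the bonds change, and O1-C7 reaches half of its change at 58% of that stretch.

Beyond the top, the question is what the new ring looks like on the product side, again read at the same two contacts. There, at 73% of the stretch of the path in which the bonds change the electronic energy at B3LYP-D3(BJ)/def2-SVP in the gas phase is 5.3 kcal/mol below the complex of the two partners, with C5-C8 at 1.70 Å (bond order 0.82), O1-C7 at 1.93 Å (0.62).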